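Drawn as `c1(ccc(cc1)NS(=O)(=O)c1cc2c(OCC(=O)N2)cc1)[C@:8]1(N(C(=S)S[CH2:3]1)Cc1cnccc1)[O:4][C:9](=[O:7])C>>[O:4]=[C:9](C)[OH:7].O=C1COc2ccc(S(=O)(=O)Nc3ccc(cc3)-[c:8]3[cH:3]sc(n3Cc3cnccc3)=S)cc2N1`, the reactant carries an acetate group on C8, joined through O4. C8 is a member of a five-membered ring; it also bears the ring nitrogen and an aryl group with a sulfonamide nitrogen at its para position. The neighbouring ring carbon C3 is a methylene carbon, with H3 as one of its hydrogens, and it is bonded to the ring sulfur. The ring nitrogen and the ring sulfur are both bonded to a thiocarbonyl carbon, and the ring nitrogen also carries a pyridylmethyl group. Within the acetate, C9 is double-bonded to O7 and single-bonded to O4.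

The drawing shows a loss of acetic acid from an acetate.

As drawn, O7-H3 forms, while O4-C8 and C3-H3 break. C9-O7 becomes single and C9-O4 becomes double. C8-C3 gains double-bond character inside the ring. How long are the forming and breaking bonds at the transition state, and what are their bond orders? Which of the two bonds at C9 carries the double-bond character there?

The optimised reactant has an O4-C8 separation of 1.45 Å in the path's first minimum, and C3-H3 at 1.08 Å at the path's reactant end. The saddle point shows lengths of 1.51 Å for O7-H3 and 2.49 Å for O4-C8 and 1.20 Å for C3-H3. For the new bond, the computation finds O7-H3 at 0.98 Å at the product end of the path.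

Bond orders are Wiberg's, taken from GFN2-xTB. Around H3 the computed structure has C3-H3 with a bond order of 0.65 at the saddle point and O7-H3 with a bond order of 0.22. The oxygen on C8 appears in O4-C8 with a bond order of 0.07. Around C9 the computation finds C9-O7 with a bond order of 1.40 and C9-O4 with a bond order of 1.53. The ring carries C8-C3 with a bond order of 1.17.

Barriers start from the minimum at the start of the path, in gas-phase electronic energy. Energies and coordinates were obtained with OrbMol v2, which is a neural network potential. The potential was built to copy ωB97M-V/def2-TZVPD. A small network taught on like steps at the potential's target DFT level adjusted the electronic energies and left the geometries unchanged. How high is the saddle point? The calculation gives a 32.8 kcal/mol barrier. Where does the step finish? For the two products, the computed value is an energy of reaction of -7.1 kcal/mol, from start to end of the path, the products lying together as one complex. A single initial conformer lies behind the barrier. The electronic energies hold no zero-point energy, and a hydrogen moves in this step. Not drawn is a hydrogen bond at the end, from the former H3 to a sulfur.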